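`CO[C:1](C)=[C:4]=O.FC(F)(F)[CH:5]=[O:7]>>CO[C@@:1]1(C)[C:4](=O)[O:7][C@@H:5]1C(F)(F)F`

`CC(C)[C:1](C)=[C:4]=O.FC(F)(F)[CH:5]=[O:7]>>CC(C)[C@:1]1(C)[C:4](=O)[O:7][C@H:5]1C(F)(F)F`

The pair shown is made of two reactions of a single class: from left to right as drawn, a [2+2] cycloaddition of a ketene with a carbonyl compound to a beta-lactone each time.

The methoxy member and the isopropyl member have the same aldehyde on the left-hand side: C5 bears a hydrogen atom and the trifluoromethyl group and is double-bonded to O7. Beside it stands a ketene in each member, with C1 double-bonded to C4 and C4 double-bonded to an oxygen atom; C1 also bears a methyl group. The right-hand side of each member is a single molecule built on a four-membered ring of three carbon atoms and one oxygen atom. Two bonds form, C1-C5 and C4-O7, and they close that ring, which runs C1, C4, O7, C5. C1-C4 drops to a single bond, and C5-O7 drops to a single bond. The one changed group is the other substituent on C1: a methoxy group, joined through its oxygen atom, in the methoxy member, and an isopropyl group, joined through a carbon atom, in the isopropyl member. On the left-hand side this group sits directly on C1, a carbon atom of the ketene double bond. On the right-hand side it sits on the same atom, now a ring carbon bonded to C4 and C5.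

Only the medium changes; the reaction energies stay electronic and at B3LYP-D3(BJ)/def2-SVP; either member's reaction energy is a difference between the separate, relaxed molecules of the two sides: right-hand side less left-hand side; a difference of 1.0 kcal/mol or less is too close to call; above that, the lower reaction energy is the more negative or less positive one; the same structures, those optimised in the gas phase, are used in both media. The methoxy member's reaction energy in the gas phase amounts to -48.2 kcal/mol, the isopropyl member's to -42.4 kcal/mol; the difference comes to 5.8 kcal/mol, and the lower value belongs to the methoxy member. In a conductor-like polarizable continuum model of acetonitrile the methoxy member shows a reaction energy of -47.8 kcal/mol, the isopropyl member one of -42.8 kcal/mol; the two differ by 5.0 kcal/mol, with the methoxy member the lower. The difference, the isopropyl member's reaction energy less the methoxy member's, is what a formal exchange would cost or give: the isopropyl member's reaction forwards together with the methoxy member's backwards. The step from the gas phase to the conductor-like model of acetonitrile changes the reaction energy of the methoxy member by +0.4 kcal/mol and that of the isopropyl member by -0.4 kcal/mol; the difference reads +5.8 kcal/mol in the gas phase and +5.0 kcal/mol in the conductor-like model of acetonitrile and so changes by 0.8 kcal/mol. For this class the count runs over 461 pairs, which draw on 357 reactions: this change of medium shifts a reaction energy by 0.5 kcal/mol and the difference within a pair by 0.3 kcal/mol, median sizes; in eight pairs out of ten the difference changes by at most 0.8 kcal/mol; a lower member can be named in the gas phase in 393 pairs: in the conductor-like model of acetonitrile the same member is lower in 383, the other in none, and the call is too close in 10; that count includes this pair. Given a further pair from this class, the difference in the gas phase serves as the estimate in the conductor-like model of acetonitrile, to within 0.8 kcal/mol eight times out of ten; the ranking is kept in 383 of 393 ranked pairs; for a single reaction energy the median shift is 0.5 kcal/mol, above the difference's 0.3 kcal/mol yet under two times that; the counts compare one setting with the other and give no verdict on the continuum model. Held against that rule, this pair's difference changes by 0.8 kcal/mol, within the rule's 0.8 kcal/mol; the methoxy member stays the lower member, in the gas phase and in the conductor-like model of acetonitrile.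

How often such an estimate holds was counted on some computed cases of the class; for further cases it may hold less often.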